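Two bonds have to be made in `CC[N:9]=[N+:4]=[N-:3].CN(C)[C:5]#[C:7]C>>CC[n:9]1[n:4][n:3][c:7](C)[c:5]1N(C)C`: N9-C5 and N3-C7, and none is drawn as broken. N9 is the azide nitrogen that carries the ethyl group and N3 is the terminal nitrogen of the same chain, with N4 between them; N4 bears the formal positive charge and N3 the formal negative one. On the other partner, C5 bears the dimethylamino group and C7 the methyl group, so the ethyl-bearing nitrogen ends up bonded to the carbon with the dimethylamino group. C5-C7 is drawn as a triple bond in `CC#CN(C)C` and as a ring bond in `CC[n:9]1[n:4][n:3][c:7](C)[c:5]1N(C)C`, and the double bonds N9-N4 and N4-N3 pass from the open chain of `CCN=[N+]=[N-]` into that ring as aromatic bonds. The product has a five-membered ring. As drawn, from left to right, this step is a 1,3-dipolar cycloaddition of an azide to an alkyne.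

How high is the saddle point on the way to that ring, counted from the complex of the two partners? And how far does the figure move as the kind of energy changes, one kind at a time?

The setting, unless another is named: electronic energy, ωB97M-V/def2-TZVP//B3LYP-D3(BJ)/def2-SVP, the gas phase, with a barrier measured from the complex of the two partners. The calculation gives a 20.9 kcal/mol barrier in electronic energy above the complex of the two partners at ωB97M-V/def2-TZVP//B3LYP-D3(BJ)/def2-SVP in the gas phase. This is the starting figure; every number that comes next belongs to the same saddle point, and each names its own kind of energy.

What does the zero-point term do to it? The saddle point now carries a 20.9 kcal/mol barrier in electronic energy with zero-point energy above the complex of the two partners at ωB97M-V/def2-TZVP//B3LYP-D3(BJ)/def2-SVP in the gas phase. The barrier, counted from the complex of the two partners, moves by 0.0 kcal/mol when electronic energy with zero-point energy takes the place of electronic energy at B3LYP-D3(BJ)/def2-SVP in the gas phase: the two values count as about the same.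

Enthalpy is the next kind to ask about. For this kind, the barrier, counted from the complex of the two partners, falls by 1.1 kcal/mol when enthalpy takes the place of electronic energy at B3LYP-D3(BJ)/def2-SVP in the gas phase. The climb itself comes out as a 19.8 kcal/mol barrier in enthalpy above the complex of the two partners at ωB97M-V/def2-TZVP//B3LYP-D3(BJ)/def2-SVP in the gas phase.

Free energy is next, beginning with every vibration harmonic. The optimised saddle point then shows a 23.3 kcal/mol barrier in free energy (harmonic, 1 atm) above the complex of the two partners at ωB97M-V/def2-TZVP//B3LYP-D3(BJ)/def2-SVP in the gas phase. The barrier, counted from the complex of the two partners, rises by 2.4 kcal/mol when free energy (harmonic, 1 atm) takes the place of electronic energy at B3LYP-D3(BJ)/def2-SVP in the gas phase.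

The treatment of low modes after Grimme places each vibration's entropy between that of a harmonic oscillator and that of a free rotor, the softer vibration lying closer to the rotor, while zero-point energy and enthalpy stay harmonic. Handled this way, the step has a 22.2 kcal/mol barrier in free energy (low modes after Grimme, 1 atm) above the complex of the two partners at ωB97M-V/def2-TZVP//B3LYP-D3(BJ)/def2-SVP in the gas phase. The barrier, counted from the complex of the two partners, rises by 1.3 kcal/mol when free energy (low modes after Grimme, 1 atm) takes the place of electronic energy at B3LYP-D3(BJ)/def2-SVP in the gas phase.

That leaves the standard state. The harmonic treatment now comes to a 23.3 kcal/mol barrier in free energy (harmonic, 1 M) above the complex of the two partners at ωB97M-V/def2-TZVP//B3LYP-D3(BJ)/def2-SVP in the gas phase. The treatment of low modes after Grimme comes to a 22.2 kcal/mol barrier in free energy (low modes after Grimme, 1 M) above the complex of the two partners at ωB97M-V/def2-TZVP//B3LYP-D3(BJ)/def2-SVP in the gas phase.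

Where does the step lead? The calculation records a reaction energy that comes to -66.2 kcal/mol in electronic energy between the minima at the two ends of the path at B3LYP-D3(BJ)/def2-SVP in the gas phase. The step shows a reaction energy that comes to -69.5 kcal/mol in electronic energy between the minima at the two ends of the path at ωB97M-V/def2-TZVP//B3LYP-D3(BJ)/def2-SVP in the gas phase.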